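In `CCC(C)=[C:2]=[O:8].O=[C:5]=[CH:6]C(F)(F)F>>CC/C(C)=[C:2]1/[O:8][C:5](=O)[C@H:6]1C(F)(F)F`, an ethyl group and a methyl group share the carbon next to C2, and C6 carries a trifluoromethyl group and one hydrogen.

As drawn, from left to right, this step is a [2+2] cycloaddition of two ketenes to a 4-alkylidene beta-lactone (the diketene type).

The molecule `CCC(C)=[C:2]=[O:8]` is a ketene: its middle carbon, C2, is doubly bonded to O8 on one side and to the carbon with the ethyl and methyl groups on the other. The other reactant, `O=[C:5]=[CH:6]C(F)(F)F`, is also a ketene: its middle carbon, C5, is doubly bonded to C6 on one side and to an unlabelled oxygen on the other. The product, `CC/C(C)=[C:2]1/[O:8][C:5](=O)[C@H:6]1C(F)(F)F`, has a four-membered ring of C2, O8, C5 and C6. Two new bonds close that ring: C6-C2 forms from one molecule's outer carbon to the other's middle carbon, and C5-O8 forms from a middle carbon to the other molecule's oxygen. C6-C5 drops to a single bond, and C2-O8 drops to a single bond. In the product, C5 bears a doubly bonded oxygen outside the ring. C2 has a double bond outside the ring to the carbon with the ethyl and methyl groups, and that double bond is drawn with a defined geometry. C6 is drawn as a stereocentre.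

Reaction energies are differences between the separate, relaxed molecules of the two sides; electronic energies in the gas phase are used throughout; one set of geometries, optimised at B3LYP-D3(BJ)/def2-SVP, serves both levels.

This step's reaction energy reads -33.3 kcal/mol at B3LYP-D3(BJ)/def2-SVP and -25.0 kcal/mol at B3LYP-D3(BJ)/def2-TZVP, a shift of +8.3 kcal/mol.

In this class, with 134 steps counted, shifts run from +5.9 kcal/mol to +7.2 kcal/mol in eight cases of ten, with a median of +6.4 kcal/mol; this step is among those counted and lies over that span.

As to a further step of the class, its reaction energy at B3LYP-D3(BJ)/def2-SVP plus 6.4 kcal/mol stands for the one at B3LYP-D3(BJ)/def2-TZVP; 0.8 kcal/mol is the margin, that span's farthest reach from its median; what the margin covers is the shift's spread among the counted steps, not the error of either level.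

This step by the rule: -33.3 kcal/mol plus 6.4 kcal/mol comes to -26.9 kcal/mol, against -25.0 kcal/mol at B3LYP-D3(BJ)/def2-TZVP, a gap of 1.9 kcal/mol, outside the margin. For steps of this kind the more reliable ωB97M-V/def2-TZVP puts the reaction energy about 7 kcal/mol lower than B3LYP-D3(BJ)/def2-TZVP does, which would make it about -32 kcal/mol for this step.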